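Start with what you can see on the page. In `CS(=O)(=O)[N:7]=[N+:3]=[N-:8]` the methanesulfonyl group sits on N7, N3 is the middle nitrogen of the azide, and N8 is the bare terminal nitrogen. In `c1coc(C[C:2]#[CH:5])n1` the triple bond runs between C2 and C5. C5 carries one hydrogen, and C2 carries a methylene that links it to the oxazole ring.

So where is the fork? Each end of the azide can meet either end of the triple bond, and two bonds form on each path. The substituted carbon at terminal nitrogen path is drawn `CS(=O)(=O)[N:7]=[N+:3]=[N-:8].c1coc(C[C:2]#[CH:5])n1>>CS(=O)(=O)[n:7]1[n:3][n:8][c:2](Cc2ncco2)[cH:5]1`. Here N7-C5 forms and N8-C2 forms. The substituted carbon at substituted nitrogen path is drawn `CS(=O)(=O)[N:7]=[N+:3]=[N-:8].c1coc(C[C:2]#[CH:5])n1>>CS(=O)(=O)[n:7]1[n:3][n:8][cH:5][c:2]1Cc1ncco1`. Here N7-C2 forms and N8-C5 forms, and the methylene lands on the ring carbon next to the nitrogen bearing the methanesulfonyl group. Either product, `CS(=O)(=O)n1cc(Cc2ncco2)nn1` or `CS(=O)(=O)n1nncc1Cc1ncco1`, holds a five-membered ring of three nitrogens and two carbons.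

What would you guess from the structures alone? The forecaster reasoned that the methanesulfonyl group would make the azide electron-poor. It reasoned that the filled orbital of the alkyne and the empty orbital of the azide would then matter most. The forecaster expected the filled orbital to be largest at C5 and the empty orbital to be largest at N8. The forecaster expected that the best overlap would pair N8 with C5 and N7 with C2. The forecaster thought that the methanesulfonyl group and the methylene on adjacent ring atoms would raise that barrier somewhat. The forecaster judged that the electronic gain would outweigh this penalty, and that the substituted carbon at substituted nitrogen path would have the lower barrier.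

Unless the sentence names something else, read every energy as electronic energy at ωB97M-V/def2-TZVP on geometries from B3LYP-D3(BJ)/def2-SVP in the gas phase and every barrier as measured from the separated molecules. Concerning the ordering of the two barriers, the blind forecast that the substituted carbon at substituted nitrogen path would have the lower barrier holds: the barrier in electronic energy above the separated molecules at ωB97M-V/def2-TZVP//B3LYP-D3(BJ)/def2-SVP in the gas phase on the substituted carbon at terminal nitrogen path, 19.4 kcal/mol, is higher than that on the substituted carbon at substituted nitrogen path, 16.8 kcal/mol. The blind forecast of 1.5 kcal/mol for the gap by which the substituted carbon at substituted nitrogen path would lie below the other, both barriers taken in electronic energy above the separated molecules at ωB97M-V/def2-TZVP//B3LYP-D3(BJ)/def2-SVP in the gas phase, came out 1.1 kcal/mol too small, which counts as a hit.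

Now, what do the two saddle points look like? Take the one that joins C2 to N8: N7-C5 at the transition state of the substituted carbon at terminal nitrogen path, 2.18 Å, and N8-C2, 2.19 Å, are about the same. You need one convention for the next step: the bond orders are of Wiberg's kind, in the IAO basis, at B3LYP-D3(BJ)/def2-SVP. How far have these two bonds come? N7-C5 has covered 22% of the way to its product bond order at the transition state of the substituted carbon at terminal nitrogen path, and N8-C2 has covered 22% of the way to its product bond order. Put in a single line, N7-C5 and N8-C2 are about equally far along at the transition state of the substituted carbon at terminal nitrogen path.

Then turn to the saddle point that joins C2 to N7, where N7-C2 at the transition state of the substituted carbon at substituted nitrogen path, 2.22 Å, is longer than N8-C5, 2.11 Å. And the progress of these bonds? N7-C2 has covered 20% of the way to its product bond order at the transition state of the substituted carbon at substituted nitrogen path, and N8-C5 has covered 25% of the way to its product bond order. Where do these structures stand along their paths? The transition state is early in both paths.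

Now set the two paths side by side. The substituted carbon at substituted nitrogen path is favoured over the substituted carbon at terminal nitrogen path, of the paths computed. As for the gap, the barrier in electronic energy above the separated molecules at ωB97M-V/def2-TZVP//B3LYP-D3(BJ)/def2-SVP in the gas phase of the substituted carbon at substituted nitrogen path lies 2.6 kcal/mol below that of the substituted carbon at terminal nitrogen path.

What about the far end of each path, the two products? The reaction energy in electronic energy between the separate, relaxed molecules of the two sides at ωB97M-V/def2-TZVP//B3LYP-D3(BJ)/def2-SVP in the gas phase on the substituted carbon at terminal nitrogen path, -68.8 kcal/mol, and that on the substituted carbon at substituted nitrogen path, -69.6 kcal/mol, are about the same.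

You have one last pair of barriers to look at, taken on the same two saddle points: the barrier in electronic energy above the separated molecules at B3LYP-D3(BJ)/def2-SVP in the gas phase on the substituted carbon at substituted nitrogen path, 7.7 kcal/mol, is lower than that on the substituted carbon at terminal nitrogen path, 13.5 kcal/mol.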